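`Fc1ccc([C:7]([S:3][CH2:9][CH:5]=[CH2:8])=[CH2:2])cc1`

Let us start with the bonds. C2-C8 forms and S3-C9 breaks, and these two events are what the drawn structures demand. Around them the double bonds move over. C7-S3 rises to a double bond and C9-C5 rises to a double bond. C2-C7 drops to a single bond and C5-C8 drops to a single bond.

We write the starting material as `Fc1ccc([C:7]([S:3][CH2:9][CH:5]=[CH2:8])=[CH2:2])cc1`. Here S3 joins the vinyl carbon C7 to the allyl methylene C9, and C7 also carries the fluorophenyl ring. On the other side of the arrow we write `Fc1ccc([C:7](=[S:3])[CH2:2][CH2:8][CH:5]=[CH2:9])cc1`, where C7 is the carbon of a thiocarbonyl group and the chain runs from C2 through C8 and C5 to the terminal methylene C9. The fluorophenyl ring stays on C7 throughout and takes no part in the list of changing bonds.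

At the saddle point the reacting atoms C2, C7, S3, C9, C5 and C8 form a ring of six atoms, and the shape found there is a boat. That saddle point and the minima on both sides of it are optimised at B3LYP-D3(BJ)/def2-SVP in the gas phase. All other levels we bring in are single points on those geometries.

Now the questions we want on the board. How high is the barrier of this step? What does the dispersion term do to it? What does each of the other levels do to it, taken in turn from the level of the geometries?

We need a convention for what comes next: unless something else is named, an energy here is an electronic energy at B3LYP-D3(BJ)/def2-SVP in the gas phase, and a barrier is counted from the reactant at its lowest located minimum.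

We take the dispersion term as our opening item, where at B3LYP-D3(BJ)/def2-SVP, in electronic energy, the D3(BJ) dispersion term moves the barrier, counted from the reactant at its lowest located minimum, by 0.9 kcal/mol, which counts as about the same.

Next we change both the functional and the basis set, and going from B3LYP-D3(BJ)/def2-SVP to M06-2X/6-311+G(d,p)//B3LYP-D3(BJ)/def2-SVP, in electronic energy in the gas phase, raises the barrier, counted from the reactant at its lowest located minimum, by 5.2 kcal/mol.

With the other basis set under that same functional, going from B3LYP-D3(BJ)/def2-SVP to M06-2X/def2-TZVP//B3LYP-D3(BJ)/def2-SVP, in electronic energy in the gas phase, raises the barrier, counted from the reactant at its lowest located minimum, by 6.2 kcal/mol.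

Those are the shifts; the barriers themselves come now, in the same order of levels. In the calculation, on the geometries optimised at B3LYP-D3(BJ)/def2-SVP, the saddle point's and those of the minima on both sides, the barrier in electronic energy above the reactant at its lowest located minimum in the gas phase comes to 23.7 kcal/mol at B3LYP-D3(BJ)/def2-SVP, 24.6 kcal/mol at B3LYP/def2-SVP, 28.9 kcal/mol at M06-2X/6-311+G(d,p) and 29.9 kcal/mol at M06-2X/def2-TZVP.

That leaves the reaction energies for this same step. The level of the geometries has a reaction energy of -5.5 kcal/mol in electronic energy between the separate, relaxed molecules of the two sides at B3LYP-D3(BJ)/def2-SVP in the gas phase. With the dispersion term left out we find a reaction energy of -6.8 kcal/mol in electronic energy between the separate, relaxed molecules of the two sides at B3LYP/def2-SVP//B3LYP-D3(BJ)/def2-SVP in the gas phase. The third level on our list yields a reaction energy of -3.4 kcal/mol in electronic energy between the separate, relaxed molecules of the two sides at M06-2X/6-311+G(d,p)//B3LYP-D3(BJ)/def2-SVP in the gas phase. The fourth and final entry on the board is a reaction energy of -2.3 kcal/mol in electronic energy between the separate, relaxed molecules of the two sides at M06-2X/def2-TZVP//B3LYP-D3(BJ)/def2-SVP in the gas phase.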